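Bonds to make and break, by label, on this drawing: `N#CC[C:2]#[N+:1][S-:8].CO/[CH:9]=[CH:5]/C=O>>CO[C@@H:9]1[C:2](CC#N)=[N:1][S:8][C@H:5]1C=O`. The step drawn here, read from left to right, is a 1,3-dipolar cycloaddition of a nitrile sulfide to an alkene.

In the nitrile sulfide `N#CC[C:2]#[N+:1][S-:8]`, C2 is triple-bonded to N1 and also bears a cyanomethyl group. N1 carries a formal plus charge, and S8, bonded to N1, carries a formal minus charge. The alkene `CO/[CH:9]=[CH:5]/C=O` has its double bond between C9 and C5, drawn trans. C9 bears a methoxy group and one hydrogen; C5 bears a formyl group and one hydrogen. Two bonds form: C2-C9 joins the nitrile carbon to the methoxy-bearing carbon, and S8-C5 joins sulfur to the formyl-bearing carbon. C9-C5 drops to a single bond. C2-N1 is triple on the left of the drawing and double on the right, in the product `CO[C@@H:9]1[C:2](CC#N)=[N:1][S:8][C@H:5]1C=O`. The product has a five-membered ring of C9, C2, N1, S8 and C5, with no formal charge on N1 or S8. C9 and C5 are its two stereocentres, and the cyanomethyl group sits on C2.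

Each barrier stands above the separated molecules; a solvent model enters by single points alone, on the geometries optimised in the gas phase; barriers are told in electronic energy, at B3LYP-D3(BJ)/def2-SVP. For this step a barrier of 2.4 kcal/mol in the gas phase stands beside one of 7.4 kcal/mol in a conductor-like polarizable continuum model of acetonitrile: the change of medium shifts the barrier by +5.0 kcal/mol. In the class as counted, 570 steps, eight of ten shifts lie from +1.7 kcal/mol to +4.4 kcal/mol, around a median of +2.6 kcal/mol; this step is one of the counted; it lies above that span. For a further step that belongs to this class, the class's rule gives that step's barrier in the conductor-like model of acetonitrile as the one in the gas phase plus 2.6 kcal/mol; the margin on that is 1.8 kcal/mol, the span's greatest distance from the median; the margin takes up the spread of the shift: how near a continuum model comes to a real solvent is another matter; at 1.8 kcal/mol the margin is over half of the median's 2.6 kcal/mol: the rule says which way the barrier shifts rather than how far. For the step at hand, 2.4 kcal/mol plus 2.6 kcal/mol gives 5.0 kcal/mol; the barrier computed in the conductor-like model of acetonitrile is 7.4 kcal/mol, a distance of 2.4 kcal/mol, outside the margin; without the 2.6 kcal/mol of the rule the gap is 5.0 kcal/mol.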